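How high is the barrier of this step, and is there just one number for it?

Let us begin with the drawing, `CO[C@:8]12[CH:10]=[CH:2][C@H:6]([O:4][C:3]1=O)[CH:5]=[C:9]2c1cccs1>>CO[c:8]1[cH:10][cH:2][cH:6][cH:5][c:9]1-c1cccs1.O=[C:3]=[O:4]`. C8 carries a methoxy group and is bonded to C3, the carbonyl carbon of the lactone bridge. Next to C8 stands C9, which carries the thienyl group. At the other end of the bridge, O4 is bonded to C6, which bears a hydrogen. The carbon ring of the reactant has six members and two double bonds. Those double bonds are C10-C2 and C9-C5. Two bonds break here, C8-C3 and C6-O4, and C3 and O4 leave as carbon dioxide.

The step drawn here, read from left to right, is a retro-Diels-Alder loss of carbon dioxide from the bicyclic adduct of a 2-pyrone and an alkyne.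

What should one expect from the structures alone? The forecaster reasoned that the reaction should run strongly downhill because the products gain a benzene ring and the very stable carbon dioxide. The forecaster expected the emerging benzene ring to help the transition state already. It reasoned that the methoxy group on C8 should weaken the bond to C3 and that the thienyl group on C9 should support the developing pi system.

Numbers need a convention, and here the level is ωB97M-V/def2-TZVP//B3LYP-D3(BJ)/def2-SVP in the gas phase and the energies are given in electronic energy, unless something else is named; a barrier is counted from the reactant at its lowest located minimum. On that footing the calculation gives a 17.8 kcal/mol barrier in electronic energy above the reactant at its lowest located minimum at ωB97M-V/def2-TZVP//B3LYP-D3(BJ)/def2-SVP in the gas phase. The blind forecast of 25.0 kcal/mol for the barrier in electronic energy above the reactant at its lowest located minimum at ωB97M-V/def2-TZVP//B3LYP-D3(BJ)/def2-SVP in the gas phase came out 7.2 kcal/mol too high.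

Now the starting point of the count. The same saddle point also has a 16.8 kcal/mol barrier in electronic energy above the minimum at the reactant end of the path at ωB97M-V/def2-TZVP//B3LYP-D3(BJ)/def2-SVP in the gas phase.

Which level of theory is used is the next thing a quoted barrier depends on. With the saddle point and the minima on both sides kept as optimised at B3LYP-D3(BJ)/def2-SVP, the barrier in electronic energy above the reactant at its lowest located minimum in the gas phase comes to 11.9 kcal/mol at B3LYP-D3(BJ)/def2-SVP, 11.6 kcal/mol at B3LYP/6-31G(d), 11.9 kcal/mol at B3LYP-D3(BJ)/6-31G(d), 14.4 kcal/mol at PBE0-D3(BJ)/def2-TZVP and 17.8 kcal/mol at ωB97M-V/def2-TZVP. Taking the alternatives one at a time, set against B3LYP-D3(BJ)/def2-SVP, B3LYP/6-31G(d)//B3LYP-D3(BJ)/def2-SVP moves the barrier, counted from the reactant at its lowest located minimum, by 0.3 kcal/mol, which counts as about the same, both in electronic energy in the gas phase. In the same way, set against B3LYP-D3(BJ)/def2-SVP, B3LYP-D3(BJ)/6-31G(d)//B3LYP-D3(BJ)/def2-SVP moves the barrier, counted from the reactant at its lowest located minimum, by 0.0 kcal/mol, which counts as about the same, both in electronic energy in the gas phase. Last among these, set against B3LYP-D3(BJ)/def2-SVP, PBE0-D3(BJ)/def2-TZVP//B3LYP-D3(BJ)/def2-SVP raises the barrier, counted from the reactant at its lowest located minimum, by 2.5 kcal/mol, both in electronic energy in the gas phase.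

Changing the medium is the final variation. Going from the gas phase to a conductor-like polarizable continuum model of acetonitrile at B3LYP-D3(BJ)/def2-SVP, in electronic energy, lowers the barrier, counted from the reactant at its lowest located minimum, by 2.4 kcal/mol. Alongside it, going from the gas phase to the SMD (solvation model based on density) continuum model of acetonitrile at B3LYP-D3(BJ)/def2-SVP, in electronic energy, lowers the barrier, counted from the reactant at its lowest located minimum, by 2.1 kcal/mol. The remaining two models take the same form. Going from the gas phase to a conductor-like polarizable continuum model of toluene at B3LYP-D3(BJ)/def2-SVP, in electronic energy, lowers the barrier, counted from the reactant at its lowest located minimum, by 1.2 kcal/mol. Beside that, going from the gas phase to the SMD (solvation model based on density) continuum model of toluene at B3LYP-D3(BJ)/def2-SVP, in electronic energy, moves the barrier, counted from the reactant at its lowest located minimum, by 0.8 kcal/mol, which counts as about the same.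

Where does the step lead? The step has a reaction energy in electronic energy between the separate, relaxed molecules of the two sides at ωB97M-V/def2-TZVP//B3LYP-D3(BJ)/def2-SVP in the gas phase that comes to -46.9 kcal/mol. The blind forecast of -50.0 kcal/mol for the reaction energy in electronic energy between the separate, relaxed molecules of the two sides at ωB97M-V/def2-TZVP//B3LYP-D3(BJ)/def2-SVP in the gas phase came out 3.1 kcal/mol too low. The path has a reaction energy in electronic energy between the minima at the two ends of the path at ωB97M-V/def2-TZVP//B3LYP-D3(BJ)/def2-SVP in the gas phase that comes to -52.2 kcal/mol. The same path also has a reaction energy in electronic energy between the minima at the two ends of the path at B3LYP-D3(BJ)/def2-SVP in the gas phase that comes to -58.2 kcal/mol.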